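How do I read this step off its structures, atom by atom, and what can I carry from it to a step I have not seen?

Begin with the drawing, and with what sits on the atoms that react: `FC(F)(F)c1ccc([N:8]=[N+:7]=[N-:6])cc1.CS(=O)(=O)[C:4]#[N:1]>>CS(=O)(=O)[c:4]1[n:8](-c2ccc(C(F)(F)F)cc2)[n:7][n:6][n:1]1`.

As drawn, from left to right, this step is a 1,3-dipolar cycloaddition of an organic azide to a cyano group.

On the left stand two molecules. The aryl azide is a benzene ring with the azide chain on one carbon and a trifluoromethyl group on the carbon para to it. The chain runs N8, N7, N6: N8 is the atom bonded to the benzene ring, N7 in the middle carries the formal plus charge, and N6 at the end carries the formal minus charge. The partner is methanesulfonyl cyanide, a small molecule in which a methylsulfonyl group is bonded through its sulfur to C4 of the cyano group. N1, at the other end of that group, bears nothing but its triple bond to C4.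

On the right stands one molecule, a tetrazole: a five-membered ring of four nitrogen atoms and one carbon atom. Two bonds form. N8-C4 is new; it joins the nitrogen that bears the aryl group to the carbon that bears the methylsulfonyl group, and these two groups stand on neighbouring ring atoms. N6-N1 is new as well; it joins one nitrogen atom from each molecule and closes the ring. No bond between the labelled atoms is gone on the product side. The triple bond C4-N1 of the left side is a bond of the ring on the right, and N7-N6 of the chain is another.

The geometries, the harmonic frequencies and the energies all come from one level, B3LYP-D3(BJ)/def2-SVP in the gas phase; both reaction energies are differences between the separate, relaxed molecules of the two sides, product side less reactant side; in this class two molecules become one; the free energies refer to 298.15 K and to ideal gases at 1 atm each; by the entropy term is meant minus the temperature times the step's change of entropy: plus where entropy falls, minus where it rises.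

This step's reaction energy: -37.7 kcal/mol in electronic energy, -19.5 kcal/mol in free energy; the correction is +18.2 kcal/mol.

+15.3 kcal/mol is the entropy term by itself: two freely moving molecules have become one, which trades translation and rotation for vibration; what is left of the correction, +2.9 kcal/mol, is zero-point energy and thermal enthalpy.

For the 30,148 computed steps of whatever class in which two molecules become one, the largest with 28 non-hydrogen atoms, +18.1 kcal/mol is the median correction, and from +16.0 kcal/mol to +19.8 kcal/mol lie four in five; without a class to go by, the rule by the count of molecules gives the estimate: the electronic reaction energy plus 18.1 kcal/mol, with a margin of 2.1 kcal/mol. The margin is too narrow for some kinds of joining, though, whose correction is only about 15 kcal/mol.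

Within the class, over 31 counted steps, the correction has its median at +17.5 kcal/mol; +16.9 kcal/mol to +18.2 kcal/mol holds four of five; this step's own correction lies at the upper end of that range.

For a further step of the class: add 17.5 kcal/mol to its electronic reaction energy to obtain the one in free energy; margin 0.7 kcal/mol, and at least four in five of the counted corrections lie that near the median; both margins are on the correction between the two kinds of energy, neither on the level's own error.

Here the rule by the count of molecules yields -19.6 kcal/mol and the calculation -19.5 kcal/mol: a gap of 0.1 kcal/mol, inside that rule's margin of 2.1 kcal/mol.

With the class's median instead, -37.7 kcal/mol plus 17.5 kcal/mol makes -20.2 kcal/mol, 0.7 kcal/mol away from the computed -19.5 kcal/mol, inside the class's margin of 0.7 kcal/mol; on this step the rule by the count of molecules is the closer of the two.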